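`[CH:7]#[CH:6].C1CCC([S:9][OH:2])C1>>C1CCC([S@@:9]([CH:6]=[CH2:7])=[O:2])C1`

`[CH:7]#[CH:6].C1CC([S:9][OH:2])C1>>C1CC([S@:9]([CH:6]=[CH2:7])=[O:2])C1`

One class holds both reactions shown: taken from left to right as drawn, either one is a syn addition of a sulfenic acid to an alkyne over five centres, giving the vinyl sulfoxide.

The cyclopentyl member and the cyclobutyl member share their reacting atoms. On the left-hand side of each stand two molecules: acetylene, with its carbons C6 and C7, and a sulfenic acid, whose sulfur S9 carries the oxygen O2, and O2 carries the hydrogen H2. On the right-hand side of each stands one molecule, a vinyl sulfoxide. It has two bonds that the left-hand side lacks, C6-S9 and C7-H2, and the O2-H2 bond is gone. C7-C6 is drawn triple on the left and double on the right; the sulfur-oxygen bond is drawn single on the left and double on the right. The changed group is the ring on S9: five carbons in the cyclopentyl member, four carbons in the cyclobutyl member. On both sides of each reaction, that ring sits directly on S9, one of the atoms whose bonds change.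

Only the level changes; the reaction energies stay electronic and in the gas phase; which member has the lower, that is the more negative, reaction energy is said only for differences above 1.0 kcal/mol; a reaction energy is, for both members, the difference between the separate, relaxed molecules of the two sides, left-hand side subtracted from right-hand side; reactants and products keep the structures optimised at B3LYP-D3(BJ)/def2-SVP, at whichever level their energy is computed.

At B3LYP-D3(BJ)/def2-SVP the reaction energy of the cyclopentyl member is -30.7 kcal/mol and that of the cyclobutyl member -29.4 kcal/mol: a difference of 1.3 kcal/mol, and the cyclopentyl member lies lower.

The cyclopentyl member has a reaction energy of -33.4 kcal/mol at ωB97M-V/def2-TZVP, the cyclobutyl member one of -33.0 kcal/mol: too close to call, the difference being 0.4 kcal/mol.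

The cyclobutyl member's reaction energy less the cyclopentyl member's equals the energy of an exchange on paper, in which the cyclobutyl member's reaction runs forwards and the cyclopentyl member's backwards.

The cyclopentyl member's reaction energy shifts by -2.7 kcal/mol between B3LYP-D3(BJ)/def2-SVP and ωB97M-V/def2-TZVP; the cyclobutyl member's shifts by -3.6 kcal/mol; that takes the difference from +1.3 kcal/mol to +0.4 kcal/mol: a change of 0.9 kcal/mol.

From 172 reactions of this class 217 pairs were formed and counted: the median sizes are 4.4 kcal/mol for the shift of a reaction energy and 0.5 kcal/mol for the change of a difference; in eight pairs out of ten the change stays at 1.2 kcal/mol or less; of 144 pairs with a lower member at B3LYP-D3(BJ)/def2-SVP, that member is still the lower at ωB97M-V/def2-TZVP in 124, the other one in none, and the call is too close in 20; this pair is part of that count.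

In the case of one more pair from this class, the difference at ωB97M-V/def2-TZVP can be put equal to the one at B3LYP-D3(BJ)/def2-SVP, a rule that is off by 1.2 kcal/mol or less eight times out of ten; in 124 of the 144 ranked pairs the lower member stays the same; single reaction energies are shifted at least twice as much, 4.4 kcal/mol against 0.5 kcal/mol in the median; the counts compare one setting with the other and give no verdict on either level.

Held against that rule, this pair's difference changes by 0.9 kcal/mol, within the rule's 1.2 kcal/mol; the cyclopentyl member lies lower at B3LYP-D3(BJ)/def2-SVP, while at ωB97M-V/def2-TZVP no lower member can be named.

How often such an estimate holds was counted on some computed cases of the class; for further cases it may hold less often.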